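Notes to self on a pair of acid decarboxylations. Read the drawings before anything else. The methyl member is `C[CH:5](C)[C:6](=O)[OH:8]>>C[CH2:5]C.O=[C:6]=[O:8]`, and the hydrogen member is `C[CH2:5][C:6](=O)[OH:8]>>C[CH3:5].O=[C:6]=[O:8]`. In both reactants C5 is bonded to the carboxyl carbon C6, and C6 bears the hydroxyl oxygen O8, which holds H8. On the product side the former H8 sits on C5 of an alkane, and C6 and O8 belong to carbon dioxide. So C5-H8 forms, O8-H8 breaks and C5-C6 breaks. At the saddle point the reacting atoms form a ring of four atoms. The one change in the pair stands directly on C5, an atom that receives one bond and gives up another. In the methyl member C5 carries two methyl groups and one hydrogen. In the hydrogen member C5 carries one methyl group and two hydrogens.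

What would one say from the drawings alone? The forecaster pictured H8 going over to C5 as a proton, with the electrons of C5-C6 expected to shift toward C5. It reasoned that C5 would therefore hold some negative character at the saddle point. The forecaster thought the extra methyl group would weaken C5-C6 a little, which should help the methyl member. It also argued that the same group would push electron density onto C5 and would take up room around a compact ring. The forecaster judged that these two penalties should outweigh the benefit by a small margin. The hydrogen member was expected to have the lower barrier.

On conventions: barriers are counted from the reactant as the data set optimised it on its own; unless something else is named they are given in electronic energy, in the gas phase, at B3LYP-D3/TZVP. The energies are the RGD1 data set's own, at B3LYP-D3/TZVP; the set assigned each saddle point to its reaction with a trained classifier and reports no path followed from any of them at a DFT level; bond orders and charges are ours, at B3LYP-D3(BJ)/def2-SVP on the data set's geometries. Which member comes out where: the blind forecast that the hydrogen member would have the lower barrier holds: the barrier in electronic energy at B3LYP-D3/TZVP in the gas phase (above the reactant as the data set optimised it on its own) for the hydrogen member, 73.8 kcal/mol, is lower than that for the methyl member, 75.6 kcal/mol. For the size of the gap, the blind forecast of 1.5 kcal/mol for the gap by which the hydrogen member would lie below the other, both barriers taken in electronic energy at B3LYP-D3/TZVP in the gas phase (above the reactant as the data set optimised it on its own), came out 0.3 kcal/mol too small, which counts as a hit. Member against member, the barrier in electronic energy at B3LYP-D3/TZVP in the gas phase (above the reactant as the data set optimised it on its own) of the methyl member lies 1.8 kcal/mol above that of the hydrogen member.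

Now the two saddle points, bond by bond. A note on the yardstick: the bond orders are of Wiberg's kind, in the IAO basis, at B3LYP-D3(BJ)/def2-SVP on the data set's geometries. The varied group stands on C5. The bonds to ask about are C5-H8 and C5-C6, then O8-H8 at the other side of the ring. Setting the two members side by side, the two members are about the same in the C5-H8 distance, the O8-H8 distance, the C5-C6 distance, the share of its change in bond order that C5-H8 has made, the share of its change in bond order that O8-H8 has made and the share of its change in bond order that C5-C6 has made, all at the transition state. Within the methyl member, O8-H8 is further along than C5-H8 at the transition state of the methyl member. Within the hydrogen member, O8-H8 is further along than C5-H8 at the transition state of the hydrogen member. As to position, the transition state is central in both members. What is left is the energy of the step as a whole: the reaction energy in electronic energy at B3LYP-D3/TZVP in the gas phase (between the molecules of the two sides, each as the data set optimised it on its own) for the hydrogen member, -6.8 kcal/mol, and that for the methyl member, -6.4 kcal/mol, are about the same.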